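Bonds to make and break in `C[Si](C)(C)OC[C:2]#[CH:3].C[S:7][OH:9]>>C[Si](C)(C)OC/[CH:2]=[CH:3]/[S@@:7](C)=[O:9]`: C2-H9 and C3-S7 form, O9-H9 breaks. As drawn, from left to right, this step is a syn addition of a sulfenic acid to an alkyne over five centres, giving the vinyl sulfoxide.

On the left stands `[CH:3]#[C:2]CO[Si](C)(C)C`, the trimethylsilyl ether of propargyl alcohol, a terminal alkyne. C2 is its internal alkyne carbon and carries the methylene group that leads to the silyl ether oxygen; C3 is the end carbon and carries its own hydrogen. The other reactant, `C[S:7][OH:9]`, is methanesulfenic acid: S7 carries a methyl group and O9, and O9 carries H9. On the right stands one molecule, `C[S@@:7](=[O:9])/[CH:3]=[CH:2]/CO[Si](C)(C)C`. H9 passes from O9 to C2, where it sits as a vinyl hydrogen beside the methylene group. S7 has C3 as its new carbon neighbour, and O9, now without a hydrogen, is drawn doubly bonded to S7. C2-C3 is drawn as a triple bond on the left and as a double bond on the right, with one hydrogen on each of its carbons. Across that double bond, S7 and the methylene group are drawn trans, which places H9 and S7 cis. In the product S7 is drawn as a stereocentre, bearing the methyl group, O9, C3 and a lone pair.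

One set of geometries, optimised at B3LYP-D3(BJ)/def2-SVP, serves both levels; reaction energies are differences between the separate, relaxed molecules of the two sides; the energies are electronic, in the gas phase. This step's reaction energy reads -28.4 kcal/mol at B3LYP-D3(BJ)/def2-SVP and -31.8 kcal/mol at ωB97M-V/def2-TZVP; that is a shift of -3.4 kcal/mol. Over 289 counted steps of this class, the shift has its median at -4.4 kcal/mol; -5.1 kcal/mol to -2.8 kcal/mol holds eight of ten; this step is among those counted and lies inside that span. Given a further step of the class, the reaction energy at ωB97M-V/def2-TZVP is estimated as the one at B3LYP-D3(BJ)/def2-SVP less 4.4 kcal/mol; 1.6 kcal/mol is the margin, as far as that span reaches from the median; such a margin covers the move from one level to the other and says nothing of the error left at the second. Applied to this step, the rule turns -28.4 kcal/mol into -32.8 kcal/mol (less 4.4 kcal/mol); at ωB97M-V/def2-TZVP the calculation gives -31.8 kcal/mol, a gap of 1.0 kcal/mol, inside the margin.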